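Student: When `[CH2-]/[N+](C)=C/c1ccccc1` meets `C#CCF`, which carbon of the alkyne bonds to which end of the molecule with the phenyl ring?

Tutor: Both paths start from the same two molecules, and they differ only in how the ends pair up. Begin with the labels. In `C/[N+:4]([CH2-:6])=[CH:2]\c1ccccc1`, C2 carries the phenyl ring and is double-bonded to N4, and C6 is the methylene end on N4. As drawn, N4 carries a positive formal charge and C6 a negative one. In `FC[C:1]#[CH:9]`, C1 carries the fluoromethyl group and C9 carries the hydrogen. The paths take their names from the carbon that C2 bonds to, substituted C1 or unsubstituted C9.

One way is the substituted carbon at substituted carbon path, `C/[N+:4]([CH2-:6])=[CH:2]\c1ccccc1.FC[C:1]#[CH:9]>>C[N:4]1[CH2:6][CH:9]=[C:1](CF)[C@H:2]1c1ccccc1`, where C2-C1 and C6-C9 form. The other way is the substituted carbon at unsubstituted carbon path, `C/[N+:4]([CH2-:6])=[CH:2]\c1ccccc1.FC[C:1]#[CH:9]>>C[N:4]1[CH2:6][C:1](CF)=[CH:9][C@@H:2]1c1ccccc1`, where C2-C9 and C6-C1 form. Either way two bonds form and a ring of five atoms closes. C2-N4 drops to a single bond, C1-C9 drops to a double bond, and both formal charges are gone. Now read the two rings atom by atom. In one they run N4, C6, C9, C1, C2 and back to N4. In the other they run N4, C6, C1, C9, C2 and back to N4. The methyl group remains on N4 and the phenyl ring on C2 in both, while the fluoromethyl group stands next to C2 in one ring and next to C6 in the other.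

Three things are open. How long are the forming bonds at each transition state? What barrier does each path have? And what differs between the two transition states?

For the comparisons ahead, bond orders are Wiberg bond orders in the IAO basis and charges are IAO charges, at B3LYP-D3(BJ)/def2-SVP. Take the substituted carbon at substituted carbon path. The reacting atoms at its transition state form a ring of five atoms, and the calculation finds that C2-C1 at the transition state of the substituted carbon at substituted carbon path, 2.62 Å, is longer than C6-C9, 2.43 Å. The substituted carbon at unsubstituted carbon path also has a ring of five reacting atoms, and here C6-C1 at the transition state of the substituted carbon at unsubstituted carbon path, 2.53 Å, is longer than C2-C9, 2.46 Å. How do those two bonds compare in progress? In the computed structure, at the transition state of the substituted carbon at unsubstituted carbon path, C2-C9 and C6-C1 are about equally far along. And where do the saddle points stand along their paths? The transition state is early in both paths.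

Now the energies: the level is ωB97M-V/def2-TZVP//B3LYP-D3(BJ)/def2-SVP in the gas phase, the energies are given in electronic energy and a barrier is counted from the separated molecules, unless something else is named. Each path has its barrier, and the barrier in electronic energy above the separated molecules at ωB97M-V/def2-TZVP//B3LYP-D3(BJ)/def2-SVP in the gas phase on the substituted carbon at unsubstituted carbon path, -4.2 kcal/mol, and that on the substituted carbon at substituted carbon path, -4.2 kcal/mol, are about the same. Stated as a gap, the barrier in electronic energy above the separated molecules at ωB97M-V/def2-TZVP//B3LYP-D3(BJ)/def2-SVP in the gas phase of the substituted carbon at substituted carbon path and that of the substituted carbon at unsubstituted carbon path lie 0.0 kcal/mol apart, which counts as about the same. Which path, then? The substituted carbon at substituted carbon path and the substituted carbon at unsubstituted carbon path lie too close to name a winner.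

What differs between the two transition states? Look at the two carbons of the phenyl-bearing molecule, each of which meets a different alkyne carbon on the two paths. At the carbon with the phenyl ring, the charge on C2 at the transition state of the substituted carbon at substituted carbon path, -0.15 e, is more negative than that at the transition state of the substituted carbon at unsubstituted carbon path, -0.12 e. At the methylene end, the charge on C6 at the transition state of the substituted carbon at unsubstituted carbon path, -0.31 e, is more negative than that at the transition state of the substituted carbon at substituted carbon path, -0.28 e.

The two rings can be compared as well: the reaction energy in electronic energy between the separate, relaxed molecules of the two sides at ωB97M-V/def2-TZVP//B3LYP-D3(BJ)/def2-SVP in the gas phase on the substituted carbon at substituted carbon path, -92.6 kcal/mol, is lower than that on the substituted carbon at unsubstituted carbon path, -91.4 kcal/mol. One last comparison of the two saddle points: the barrier in electronic energy above the separated molecules at B3LYP-D3(BJ)/def2-SVP in the gas phase on the substituted carbon at unsubstituted carbon path, -5.3 kcal/mol, and that on the substituted carbon at substituted carbon path, -6.1 kcal/mol, are about the same.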